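The smaller reactant `[CH:7]#[N+:8][NH-:5]` is a chain of three heavy atoms. C7 is a terminal carbon with one hydrogen, N8 in the middle is drawn with a positive formal charge, and N5 at the other end carries one hydrogen and a negative formal charge. The other reactant `C[Si](C)(C)C[C:9]#[CH:2]` is a terminal alkyne. C2 is its open end and bears only a hydrogen. C9 is the inner carbon, and next to it sits a methylene group that is itself bonded to a trimethylsilyl group.

The product `C[Si](C)(C)C[c:9]1[nH:5][n:8][cH:7][cH:2]1` is a ring of five atoms in which C9 stands between N5 and C2, and C7 between C2 and N8. Two new bonds are needed to close it: C7-C2 forms between the two carbons that each carry a hydrogen, and N5-C9 forms between the nitrogen end and the substituted carbon. In the drawing, C7-N8 gives up its triple bond and C2-C9 does the same. At the transition state the reacting atoms form a ring of five atoms.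

The drawings leave several things open. Where do the atoms stand, and what has been paid in energy, near the start of the stretch in which the bonds change? How high is the barrier? And do the two new bonds change together or one after the other?

Two conventions are needed to follow the path. On energies, energies are given in electronic energy at B3LYP-D3(BJ)/def2-SVP in the gas phase, unless something else is named, and a barrier is counted from the complex of the two partners. On the bonds, the bond orders are of Wiberg's kind, in the IAO basis.

The thing to look at near the reactant end is the pair of gaps between the two molecules, one at the unsubstituted alkyne carbon and one at the carbon that bears the silylmethyl arm. In the calculation, 2% into the stretch of the path in which the bonds change, the electronic energy at B3LYP-D3(BJ)/def2-SVP in the gas phase stands at 10.6 kcal/mol above the complex of the two partners; C7-C2 is 2.51 Å long (bond order 0.09), N5-C9 is 2.72 Å long (0.06).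

How high does the energy go from the complex? The top of the path's own profile is a barrier of 13.2 kcal/mol in electronic energy above the complex of the two partners at B3LYP-D3(BJ)/def2-SVP in the gas phase. A single-point energy on the same geometries gives a barrier of 15.2 kcal/mol in electronic energy above the complex of the two partners at ωB97M-V/def2-TZVP//B3LYP-D3(BJ)/def2-SVP in the gas phase.

Where on the path does that top lie? By the computed bond changes, the transition state comes at 17% of the stretch of the path in which the bonds change.

Beyond the top, the same two contacts are worth a second look, the carbon-carbon one and the nitrogen-carbon one side by side, each with its length and its bond order, along with the energy counted from the complex. Near the middle of the stretch, 49% into the stretch of the path in which the bonds change, the electronic energy at B3LYP-D3(BJ)/def2-SVP in the gas phase stands at 12.4 kcal/mol below the complex of the two partners; C7-C2 is 1.73 Å long (bond order 0.86), N5-C9 is 2.28 Å long (0.53).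

That leaves the question of sequence for the two ring-closing bonds. Followed over the whole stretch, along the path C7-C2 changes before N5-C9.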